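We stand at the reactant end of the path, with two separate molecules on the board and every bond as drawn. Here is the whole step, left to right: `C1CC1[C:7]#[N+:4][O-:8].C[C:9](C)=[N:1]CC#N>>C[C:9]1(C)[O:8][N:4]=[C:7](C2CC2)[N:1]1CC#N`. The step drawn here, read from left to right, is a 1,3-dipolar cycloaddition of a nitrile oxide to an imine.

Let us read the left side slowly. In the nitrile oxide, C7 carries the cyclopropyl ring and is joined by a triple bond to N4, and N4 is joined to O8, with the plus sign on N4 and the minus sign on O8. In the imine, C9 carries two methyl groups and is joined by a double bond to N1, and N1 carries a methylene group that ends in the cyano group.

Now the right side. C7-N1 forms and O8-C9 forms, so a five-membered ring closes, running C7, N4, O8, C9, N1 and back to C7. C7-N4 is drawn triple on the left and double on the right. N1-C9 drops to a single bond. The cyclopropyl ring, the two methyl groups and the cyano group stay as drawn.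

Two things stay open: the height of the barrier and the place of the transition state along the path. Two conventions go up beside the drawing. What follows is electronic energy at B3LYP-D3(BJ)/def2-SVP in the gas phase, with each barrier counted from the complex of the two partners, wherever nothing else is named. For the bonds, the charges are IAO charges and the bond orders are of Wiberg's kind, in the IAO basis.

We mark C7-N1 and O8-C9 with dashed lines on the drawing. 3% of the way along the stretch of the path in which the bonds change, the electronic energy at B3LYP-D3(BJ)/def2-SVP in the gas phase lies 10.2 kcal/mol above the complex of the two partners; C7-N1 measures 2.42 Å (bond order 0.06), O8-C9 measures 2.59 Å (0.05).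

How high is the barrier? The calculation gives a barrier that comes to 15.7 kcal/mol above the complex of the two partners, in electronic energy at B3LYP-D3(BJ)/def2-SVP in the gas phase. Beside it stands a barrier that comes to 17.6 kcal/mol above the complex of the two partners, in electronic energy at ωB97M-V/def2-TZVP//B3LYP-D3(BJ)/def2-SVP in the gas phase.

Where does the transition state lie? The transition state is reached at 30% of the stretch of the path in which the bonds change. How far has the bond order changed there? The two forming bonds have made 25% of their change in bond order at the transition state, on average: by that measure (under 40% early, over 60% late) it is early; where it lies on the way, in per cent of the stretch, is another measure. Along the path the bonds change in one stage.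

Back to the dashed lines between C7 and N1 and between O8 and C9, with N4 still joined to C7 and to O8. 49% of the way along the stretch of the path in which the bonds change, the electronic energy at B3LYP-D3(BJ)/def2-SVP in the gas phase lies 8.8 kcal/mol above the complex of the two partners; C7-N1 measures 1.78 Å (bond order 0.66), O8-C9 measures 2.13 Å (0.38).

From the point at 49% of that stretch the energy has 40.4 kcal/mol yet to fall to the minimum at the product end of the path. Over the whole path we have a -31.6 kcal/mol reaction energy between the minima at the two ends of the path, in electronic energy at B3LYP-D3(BJ)/def2-SVP in the gas phase.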